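All four paths begin from the same two molecules, the diene `N#C/[CH:7]=[CH:8]/[CH:6]=[CH2:4]` and the dienophile `CC[CH:2]=[S:1]`. Read the labels with care: C7 carries the cyano group, C4 is a methylene end of the diene, and C2 carries the ethyl group and is doubly bonded to S1. In every path two new bonds form between the diene ends and the two atoms of the dienophile, and a six-membered ring holding sulfur closes. Each time C2-S1 drops to a single bond, C7-C8 and C6-C4 drop to single bonds, and C8-C6 rises to a double bond.

What has to be known, then, is which ends meet. The reaction as drawn in `N#C/[CH:7]=[CH:8]/[CH:6]=[CH2:4].CC[CH:2]=[S:1]>>CC[C@H:2]1[C@H:7](C#N)[CH:8]=[CH:6][CH2:4][S:1]1` has C7-C2 and C4-S1 as its new bonds. This connection goes by two names: exo sulfur at less-substituted end, with product `CC[C@@H]1SCC=C[C@H]1C#N`, and endo sulfur at less-substituted end, with product `CC[C@H]1SCC=C[C@H]1C#N`. The alternative, `N#C/[CH:7]=[CH:8]/[CH:6]=[CH2:4].CC[CH:2]=[S:1]>>CC[C@H:2]1[CH2:4][CH:6]=[CH:8][C@H:7](C#N)[S:1]1`, has C4-C2 and C7-S1 as its new bonds. It too goes by two names: exo sulfur at more-substituted end, with product `CC[C@H]1CC=C[C@H](C#N)S1`, and endo sulfur at more-substituted end, with product `CC[C@@H]1CC=C[C@H](C#N)S1`. Exo and endo take the ethyl group as their reference, and at each transition state the reacting atoms form a ring of six atoms.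

Three things stay open. Do the two connections differ in their barriers? Do exo and endo differ within a connection? And do the energies of the products have anything to do with the barriers?

Heights can wait until the geometry is in hand: how far apart are the reacting atoms at each saddle point? One convention belongs with that question: bond orders are Wiberg bond orders in the IAO basis and charges are IAO charges, at B3LYP-D3(BJ)/def2-SVP. For the connection through C7-C2, the optimised structures show C7-C2 at 2.41 Å and C4-S1 at 2.36 Å at the transition state of the exo sulfur at less-substituted end path, and then C7-C2 at 2.30 Å and C4-S1 at 2.48 Å at the transition state of the endo sulfur at less-substituted end path. For the other connection, they show C4-C2 at 2.23 Å and C7-S1 at 2.57 Å at the transition state of the exo sulfur at more-substituted end path, and then C4-C2 at 2.20 Å and C7-S1 at 2.64 Å at the transition state of the endo sulfur at more-substituted end path.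

How high, then, are the barriers? Unless something else is named, barriers are counted from the separated molecules and given in electronic energy, in the gas phase, at ωB97M-V/def2-TZVP//B3LYP-D3(BJ)/def2-SVP. Set side by side in the calculation, in rising order of the barrier in electronic energy above the separated molecules at ωB97M-V/def2-TZVP//B3LYP-D3(BJ)/def2-SVP in the gas phase: the exo sulfur at less-substituted end path, 9.9 kcal/mol, and the endo sulfur at less-substituted end path, 10.1 kcal/mol, about the same; the endo sulfur at more-substituted end path, 12.2 kcal/mol, and the exo sulfur at more-substituted end path, 12.7 kcal/mol, about the same. The spread over the four is a range of 2.8 kcal/mol between the lowest and the highest value of the barrier in electronic energy above the separated molecules at ωB97M-V/def2-TZVP//B3LYP-D3(BJ)/def2-SVP in the gas phase in the series.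

Now the two questions, one at a time. Does exo or endo matter where sulfur meets the methylene end? The barrier in electronic energy above the separated molecules at ωB97M-V/def2-TZVP//B3LYP-D3(BJ)/def2-SVP in the gas phase of the endo sulfur at less-substituted end path and that of the exo sulfur at less-substituted end path lie 0.2 kcal/mol apart, which counts as about the same. The exo sulfur at less-substituted end path and the endo sulfur at less-substituted end path lie too close to name a winner. And across the fork? The barrier in electronic energy above the separated molecules at ωB97M-V/def2-TZVP//B3LYP-D3(BJ)/def2-SVP in the gas phase of the exo sulfur at more-substituted end path lies 2.8 kcal/mol above that of the exo sulfur at less-substituted end path. The barrier in electronic energy above the separated molecules at ωB97M-V/def2-TZVP//B3LYP-D3(BJ)/def2-SVP in the gas phase of the endo sulfur at more-substituted end path lies 2.3 kcal/mol above that of the exo sulfur at less-substituted end path.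

What can be said about the saddle points themselves? How far has each path come at its transition state? The transition state is early in all four paths. What of the balance between the two new bonds? At the transition state of the endo sulfur at less-substituted end path, C4-S1 and C7-C2 are about equally far along. And what charge does sulfur carry at each saddle point? The two paths with the new bond C4-S1 have S1 with a charge of 0.02 e at the transition state of the exo sulfur at less-substituted end path and S1 with a charge of -0.06 e at the transition state of the endo sulfur at less-substituted end path. The two with the new bond C7-S1 have S1 with a charge of -0.05 e at the transition state of the exo sulfur at more-substituted end path and S1 with a charge of -0.08 e at the transition state of the endo sulfur at more-substituted end path.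

A sceptic also asks what the same saddle points give at the level of the geometries. There the calculation has a 3.8 kcal/mol barrier in electronic energy above the separated molecules at B3LYP-D3(BJ)/def2-SVP in the gas phase on the exo sulfur at less-substituted end path, and a 4.1 kcal/mol barrier in electronic energy above the separated molecules at B3LYP-D3(BJ)/def2-SVP in the gas phase on the endo sulfur at less-substituted end path. Beside these stand a 6.3 kcal/mol barrier in electronic energy above the separated molecules at B3LYP-D3(BJ)/def2-SVP in the gas phase on the exo sulfur at more-substituted end path, and a 5.6 kcal/mol barrier in electronic energy above the separated molecules at B3LYP-D3(BJ)/def2-SVP in the gas phase on the endo sulfur at more-substituted end path.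

That leaves the far side of each path, the four products. In rising order of the reaction energy in electronic energy between the separate, relaxed molecules of the two sides at ωB97M-V/def2-TZVP//B3LYP-D3(BJ)/def2-SVP in the gas phase: the exo sulfur at less-substituted end path, -41.0 kcal/mol, and the endo sulfur at less-substituted end path, -40.5 kcal/mol, about the same; the exo sulfur at more-substituted end path, -39.4 kcal/mol, and the endo sulfur at more-substituted end path, -39.1 kcal/mol, about the same. Does the reaction energy go along with the barrier here?

Among the four paths, in every pair that differs in both, the lower barrier in electronic energy above the separated molecules at ωB97M-V/def2-TZVP//B3LYP-D3(BJ)/def2-SVP in the gas phase goes with the lower reaction energy between the separate, relaxed molecules of the two sides.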